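Note to self, this step, groups read straight off the drawing: `c1ccc([C:4](=[O:3])[N-:5][N+:7]#[C:6]c2ccccn2)cc1>>c1ccc(-[c:4]2[o:3][c:6](-c3ccccn3)[n:7][n:5]2)cc1`. As drawn, from left to right, this step is a ring closure of an N-acyl nitrile imine to a 1,3,4-oxadiazole.

C4 carries a phenyl ring and the carbonyl oxygen O3, and its third neighbour is N5. N5 bears the formal minus charge and is bonded to N7, which bears the formal plus charge. N7 is joined by a triple bond to C6, and C6 carries a pyridine ring, attached through the ring carbon next to the pyridine nitrogen. Read along the bonds, O3, C4, N5, N7 and C6 make an open chain of five atoms, with O3 at one end and C6 at the other. The formal charges add up to zero on both sides of the arrow, and the product has none on any atom.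

One new bond is needed: C6-O3 forms and joins the two ends of that chain. The product is a five-membered ring made of those same atoms: one oxygen, two nitrogens and two carbons. O3 goes from one neighbour, C4, to two, C4 and C6. C6 goes from two neighbours to three. C4-O3 drops to a single bond, and N5-C4 rises to a double bond. C6-N7, a triple bond in the reactant, is drawn as a double bond in the product.

As its zero a barrier has the reactant at its lowest located minimum; barriers are told in electronic energy, at B3LYP-D3(BJ)/def2-SVP; a solvent model enters by single points alone, on the geometries optimised in the gas phase. For this step the calculation gives a barrier of 6.8 kcal/mol in the gas phase and of 7.7 kcal/mol in a conductor-like polarizable continuum model of toluene, and the shift is +0.9 kcal/mol. In the class as counted, 134 steps, a median shift of +0.8 kcal/mol is found, and a span of +0.3 kcal/mol to +1.0 kcal/mol for eight of ten; this step, itself counted, lies within that span. If a further step of this class is in question, its barrier in the gas phase plus 0.8 kcal/mol stands for the one in the conductor-like model of toluene; the margin on that is 0.5 kcal/mol, the span's greatest distance from the median; that margin is on the change of medium alone; with 0.5 kcal/mol of margin on 0.8 kcal/mol, eight cases of ten share the sign of the shift, while its size runs from +0.3 kcal/mol to +1.0 kcal/mol. For the step at hand, 6.8 kcal/mol plus 0.8 kcal/mol gives 7.6 kcal/mol; the barrier computed in the conductor-like model of toluene is 7.7 kcal/mol; the two lie 0.1 kcal/mol apart, inside the margin; without the 0.8 kcal/mol of the rule the gap is 0.9 kcal/mol.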